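Notes for later. On first seeing the two structures, the forecaster judged that neither partner should stray from its unactivated parent.

The step in question: `Fc1cccc([N:9]=[N+:7]=[N-:2])c1.N#CC[CH:6]=[CH2:5]>>N#CC[C@H:6]1[N:9](c2cccc(F)c2)[N:7]=[N:2][CH2:5]1`. The step drawn here, read from left to right, is a 1,3-dipolar cycloaddition of an azide to an alkene. Partner A is `[N-:2]=[N+:7]=[N:9]c1cccc(F)c1`, which bears N2, N7 and N9, and partner B is `[CH2:5]=[CH:6]CC#N`, which bears C5 and C6. Reading the drawing, N9 carries the fluorophenyl ring, C6 carries the cyanomethyl group and C5 is the terminal methylene end of the double bond. N9-C6 and N2-C5 are the two bonds that form, and they close a five-membered ring of N9, N7, N2, C5 and C6.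

The forecaster reasoned that the cyano group should lower the alkene orbitals only mildly with a methylene between it and the double bond. It thought that the meta fluorine should leave the azide almost untouched. It reasoned that additions of this type should be slow at room temperature, and it fixed its barrier from the complex on those grounds. The forecaster reasoned that N2-C5 should be the shorter forming bond because C5 should be the open terminus with the larger frontier coefficient. It expected N9-C6 to be the longer one, with C6 bearing the cyanomethyl group. It argued that the forming bonds should still be long at the saddle point while the product bonds should be much shorter. The forecaster concluded that the transition state should sit roughly midway and be central.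

Now the saddle point, which carries a single imaginary frequency of 391i cm-1. The optimised structure has an N9-C6 distance of 2.17 Å at the transition state. The forecast of 2.30 Å for N9-C6 came out 0.13 Å too long, which counts as a hit. At the terminal carbon the computed structure has an N2-C5 distance of 2.07 Å. The forecast of 2.10 Å for N2-C5 came out 0.03 Å too long, which counts as a hit. Then the ring closes, with an N9-C6 distance of 1.46 Å at the product end of the path and an N2-C5 distance of 1.48 Å.

How far have the bonds come? A convention for the rest of these notes: by bond order is meant the Wiberg bond order in the IAO basis, by charge the IAO charge, at B3LYP-D3(BJ)/def2-SVP. The saddle point carries a bond order of 0.32 for N9-C6 at the transition state and a bond order of 0.41 for N2-C5. Inside the azide and the alkene stand a bond order of 1.37 for N9-N7, a bond order of 2.09 for N2-N7 and a bond order of 1.53 for C6-C5. N9-C6 has made 33% of its change in bond order, and N2-C5 has made 41% of its change in bond order. On average the two forming bonds stand at 37% of their change in bond order. Along the path the bonds change in one stage. Next, where the saddle point sits on the path. The blind forecast that the transition state would be central does not hold: the saddle point is early.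

Turning to the orbitals of the partners, partner A has the HOMO of partner A at -6.6 eV at B3LYP-D3(BJ)/def2-SVP and the LUMO of partner A at -1.3 eV at B3LYP-D3(BJ)/def2-SVP. Partner B has the HOMO of partner B at -7.7 eV at B3LYP-D3(BJ)/def2-SVP and the LUMO of partner B at -0.2 eV at B3LYP-D3(BJ)/def2-SVP. The gap from the HOMO of partner A to the LUMO of partner B at B3LYP-D3(BJ)/def2-SVP, 6.4 eV, and the gap from the HOMO of partner B to the LUMO of partner A at B3LYP-D3(BJ)/def2-SVP, 6.4 eV, are about the same. Charge comes next. Partner A has taken up 0.06 e of charge at the transition state, and partner B has given up 0.06 e of charge at the transition state. On the atoms, N9 carries a charge of -0.26 e on N9 at the reactant end of the path and then a charge of -0.19 e on N9 at the transition state. C6 carries a charge of -0.12 e on C6 at the reactant end of the path and then a charge of -0.09 e on C6 at the transition state.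

Now the energies. Unless something else is named, barriers are counted from the complex of the two partners and given in free energy (low modes after Grimme, 1 atm), in the gas phase, at B3LYP-D3(BJ)/def2-TZVP//B3LYP-D3(BJ)/def2-SVP. Across the whole step the calculation has a -9.8 kcal/mol reaction energy between the minima at the two ends of the path, in free energy (low modes after Grimme, 1 atm) at B3LYP-D3(BJ)/def2-TZVP//B3LYP-D3(BJ)/def2-SVP in the gas phase. On the climb itself, on the geometries optimised at B3LYP-D3(BJ)/def2-SVP, the saddle point's and those of the minima on both sides, the barrier in free energy (low modes after Grimme, 1 atm) above the complex of the two partners in the gas phase comes to 21.4 kcal/mol at B3LYP-D3(BJ)/def2-SVP, 21.8 kcal/mol at B3LYP/6-31G(d), 26.2 kcal/mol at ωB97M-V/def2-TZVP, 27.8 kcal/mol at ωB97X-D/def2-TZVP and 23.8 kcal/mol at B3LYP-D3(BJ)/def2-TZVP. The blind forecast of 27.5 kcal/mol for the barrier in free energy (low modes after Grimme, 1 atm) above the complex of the two partners at B3LYP-D3(BJ)/def2-TZVP//B3LYP-D3(BJ)/def2-SVP in the gas phase came out 3.7 kcal/mol too high.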